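On the left side of `C/[CH:6]=[S+:5]/[O-:7].CC(C)C(=O)[CH:3]=[CH2:4]>>CC(C)C(=O)[C@H:3]1[O:7][S:5][C@H:6](C)[CH2:4]1`, a methyl group sits on C6, which is doubly bonded to S5, and S5 carries O7. S5 bears the formal positive charge and O7 the formal negative charge. At the other end, C3 carries the ketone group with its isopropyl substituent, and C4 is the methylene end of the alkene.

As drawn, from left to right, this step is a 1,3-dipolar cycloaddition of a sulfine (a thiocarbonyl oxide) to an alkene. Partner A is `C/[CH:6]=[S+:5]/[O-:7]`, which bears S5, C6 and O7, and partner B is `[CH2:4]=[CH:3]C(=O)C(C)C`, which bears C3 and C4. Two bonds form, C6-C4 and O7-C3, and the product holds a ring of five atoms. C6-S5 and C4-C3 each drop to a single bond.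

From the structures, the forecaster reasoned that the ketone group would polarise the alkene and make C4 the electrophilic end. It expected C6 to be the nucleophilic end of the dipole. Attack of C6 on C4 should then be the main orbital interaction, and C6-C4 should be the bond further along at the transition state. The forecaster inferred a barrier figure from these matched polar ends, and it expected O7-C3 to be the longer of the two forming separations.

The calculation locates the saddle point in the exo form, with the ketone's carbonyl group s-cis to the reacting double bond beside it, and there the optimised structure has lengths of 2.05 Å for C6-C4 and 2.33 Å for O7-C3 at the transition state. For comparison, the product end of the path has C6-C4 measuring 1.54 Å at the product end of the path and O7-C3 measuring 1.42 Å. On the carbon-carbon separation, the blind forecast of 2.20 Å for C6-C4 at the transition state is 0.15 Å longer than the calculated value and counts as a hit. As for the carbon-oxygen contact, the forecast of 2.40 Å for O7-C3 is 0.07 Å longer than the calculated value and counts as a hit.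

Charges are IAO charges and bond orders are Wiberg bond orders in the IAO basis, at B3LYP-D3(BJ)/def2-SVP. How far has each bond come? The saddle point carries a bond order of 0.48 for C6-C4 at the transition state and a bond order of 0.26 for O7-C3. C6-C4 has made 47% of its change in bond order, and O7-C3 has made 26% of its change in bond order. Along the path O7-C3 lags behind C6-C4. The blind forecast that C6-C4 would be further along than O7-C3 at the transition state holds: at the transition state, C6-C4 is further along than O7-C3. The saddle point is early, and along the path the bonds change in one stage.

How do the frontier orbitals line up? The two partners show a gap of 5.0 eV from the HOMO of partner A to the LUMO of partner B at B3LYP-D3(BJ)/def2-SVP and a gap of 4.8 eV from the HOMO of partner B to the LUMO of partner A at B3LYP-D3(BJ)/def2-SVP.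

How high is the climb to this saddle point? For the energies that follow, barriers are counted from the separated molecules; unless something else is named they are given in electronic energy, in the gas phase, at B3LYP-D3(BJ)/def2-TZVP//B3LYP-D3(BJ)/def2-SVP. The calculation then gives a 10.6 kcal/mol barrier in electronic energy above the separated molecules at B3LYP-D3(BJ)/def2-TZVP//B3LYP-D3(BJ)/def2-SVP in the gas phase. The blind forecast of 13.0 kcal/mol for the barrier in electronic energy above the separated molecules at B3LYP-D3(BJ)/def2-TZVP//B3LYP-D3(BJ)/def2-SVP in the gas phase lies 2.4 kcal/mol over the calculated value.

What does bending each partner into shape cost? The 13.5 kcal/mol of electronic energy to distort partner A, the 8.0 kcal/mol of electronic energy to distort partner B and the electronic interaction energy of -19.4 kcal/mol between them add up to the barrier of 2.1 kcal/mol in electronic energy above the separated molecules at B3LYP-D3(BJ)/def2-SVP in the gas phase.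

The step ends with a -27.2 kcal/mol reaction energy in electronic energy between the separate, relaxed molecules of the two sides at B3LYP-D3(BJ)/def2-TZVP//B3LYP-D3(BJ)/def2-SVP in the gas phase.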